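How high is the barrier when this ring gives up its resting shape? Okay, start from the drawing: `[C@@H:9]1([OH:5])[C@H:1]([C@@H:7]([O:4][CH2:8][C@H:3]1[OH:6])[O:10]c1ccc(cc1)C(=O)c1ccc([N+](=O)[O-])cc1)[OH:2]`. The moving part is the ring C7-C1-C9-C3-C8-O4, with O4 bonded to both C7 and C8. The step is a tetrahydropyran ring leaving its chair. C1, C9 and C3 each carry a hydroxyl, C8 is a bare methylene, and C7 carries O10, which leads out to a benzene ring, then a ketone carbon, then another benzene ring with a nitro group opposite the ketone. The chair is the one in which O10 on C7 is equatorial, O2 on C1 is equatorial, O5 on C9 is equatorial and O6 on C3 is equatorial. The origin of energies and coordinates is OrbMol v2, a neural network potential.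

The forecaster reasoned from the drawing alone. The chair had all its oxygen substituents equatorial, so the forecaster saw nothing straining it and took every departure as a cost, running through eclipsed bonds and a half-chair-like crest into a twist-boat basin. With C8 a bare methylene and no bulky ring substituent, the crest looked governed by torsional strain, eased a little at O4, which has no hydrogens to eclipse, and raised a little by the stretching of a weak chain of hydrogen bonds among the hydroxyls on C1, C9 and C3. For the end point the forecaster weighed leftover torsional strain and pseudo-axial substituents against what O10 on C7 stood to gain: turning pseudo-axial invited donation from a lone pair of O4 into the carbon–oxygen bond, helped by the electron-poor aryl ketone making O10 a better acceptor. New hydrogen bonds among the hydroxyls or to O4 also seemed possible in the twist form. The rest of the benzophenone part was treated as a spectator apart from that electronic pull. On those grounds the forecaster settled on a sizeable climb and an end point well above the chair.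

Now for what the calculation found. The ring starts as a chair and ends as a boat-like form. Barriers start from the starting form, in gas-phase electronic energy, where nothing else is named. The ring faces a climb of 6.5 kcal/mol in electronic energy to the saddle point and a barrier of 6.5 kcal/mol in free energy at 298 K, low modes after Grimme. A single initial conformer stands behind the barrier. On the barrier in electronic energy the forecaster named 10.5 kcal/mol, which is 4.0 kcal/mol too high. The step ends 2.5 kcal/mol above its start in electronic energy. The guess for the end minus the start in electronic energy, 6.0 kcal/mol, came out 3.5 kcal/mol too high. The free energy of the step at 298 K comes to 2.2 kcal/mol. The path also carries a return barrier of 4.0 kcal/mol in electronic energy. The potential was built to copy ωB97M-V with def2-TZVPD. The ring's puckering amplitude goes from 0.58 Å in the chair to 0.55 Å in the transition structure and to 0.73 Å in the boat-like form. The opposite chair lies beyond this step and was left out.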